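`C/[CH:1]=[C:3](N)\[CH:2]=[CH:8]/O`

Four carbon atoms, C1, C3, C2 and C8, make up the ring of reacting atoms at the saddle point of this step. The starting material `C/[CH:1]=[C:3](N)\[CH:2]=[CH:8]/O` is an open chain. C1 bears a methyl group, C3 an amino group, C8 a hydroxyl group, and C2 links C3 to C8. In the product `C[CH:1]1[CH:8](O)[CH:2]=[C:3]1N` the two chain ends are joined: C8-C1 forms. C3-C1 drops to a single bond, C3-C2 rises to a double bond, and C8-C2 drops to a single bond. The whole change is written as `C/[CH:1]=[C:3](N)\[CH:2]=[CH:8]/O>>C[CH:1]1[CH:8](O)[CH:2]=[C:3]1N`. The product as drawn is a cyclobutene that keeps the amino group on its double bond and the hydroxyl group on a saturated carbon.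

The saddle point and the minima on both sides of it were optimised at B3LYP-D3(BJ)/def2-SVP in the gas phase; the other levels discussed below are single points on those structures. Two questions are open for a reader who meets such a number in a paper. How high is the barrier of this ring closure? And by how much does the value differ from one level to another for this one saddle point?

On the convention used throughout, barriers are counted from the minimum at the reactant end of the path; unless something else is named they are given in electronic energy, in the gas phase, at B3LYP-D3(BJ)/def2-SVP. For the ring closure, the barrier in electronic energy above the minimum at the reactant end of the path in the gas phase, always with the saddle point and the minima on both sides as optimised at B3LYP-D3(BJ)/def2-SVP, comes to 53.0 kcal/mol at B3LYP-D3(BJ)/def2-SVP, 56.9 kcal/mol at M06-2X/def2-TZVP and 55.1 kcal/mol at ωB97M-V/def2-TZVP.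

The reaction energies belong to a separate question, namely where the closed product lies against the open chain. The geometry's own level yields a reaction energy of 11.0 kcal/mol in electronic energy between the minima at the two ends of the path at B3LYP-D3(BJ)/def2-SVP in the gas phase. Next comes a reaction energy of 9.6 kcal/mol in electronic energy between the minima at the two ends of the path at M06-2X/def2-TZVP//B3LYP-D3(BJ)/def2-SVP in the gas phase. The third value is a reaction energy of 7.7 kcal/mol in electronic energy between the minima at the two ends of the path at ωB97M-V/def2-TZVP//B3LYP-D3(BJ)/def2-SVP in the gas phase.

There remain the shifts of the barrier, taken in the same order of levels. As computed, set against B3LYP-D3(BJ)/def2-SVP, M06-2X/def2-TZVP//B3LYP-D3(BJ)/def2-SVP raises the barrier, counted from the minimum at the reactant end of the path, by 3.9 kcal/mol, both in electronic energy in the gas phase. For the remaining level, set against B3LYP-D3(BJ)/def2-SVP, ωB97M-V/def2-TZVP//B3LYP-D3(BJ)/def2-SVP raises the barrier, counted from the minimum at the reactant end of the path, by 2.1 kcal/mol, both in electronic energy in the gas phase.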